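`N#CC[N:9]=[N+:2]=[N-:3].N#C[CH:5]=[CH2:8]`

Which bonds have to be made and which broken among N9, N2, N3, C5 and C8 in `N#CC[N:9]=[N+:2]=[N-:3].N#C[CH:5]=[CH2:8]>>N#CC[N:9]1[N:2]=[N:3][C@@H:5](C#N)[CH2:8]1`? As drawn, from left to right, this step is a 1,3-dipolar cycloaddition of an azide to an alkene.

Two bonds form: N9-C8 and N3-C5. No bond breaks outright. N9-N2 drops to a single bond, and C8-C5 drops to a single bond.

What are the molecules on the left? The azide `N#CC[N:9]=[N+:2]=[N-:3]` holds a chain of three nitrogens, N9, N2 and N3, drawn with a positive charge on N2 and a negative charge on N3. N9 carries a methylene group that bears a cyano group. The alkene `[CH2:8]=[CH:5]C#N` has two carbons joined by its double bond: C5 bears a cyano group and a hydrogen, and C8 is a terminal methylene carbon.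

What stands on the right? The product `N#CC[N:9]1[CH2:8][C@H:5](C#N)[N:3]=[N:2]1` is one neutral molecule with a five-membered ring of N9, N2, N3, C5 and C8, drawn with no formal charges. N2 and N3 share the one double bond of the ring.

What sits at the reacting atoms? N3 is bonded to C5, the carbon with the cyano group, and N9 to the methylene carbon C8. C5 is a stereocentre, drawn in one configuration.

One set of geometries, optimised at B3LYP-D3(BJ)/def2-SVP, serves both levels; each reaction energy is taken between the separate, relaxed molecules of the two sides; electronic energies in the gas phase are used throughout. The reaction energy of this step is -19.0 kcal/mol at B3LYP/def2-SVP, -24.5 kcal/mol at B3LYP-D3(BJ)/def2-SVP, a shift of -5.5 kcal/mol. For this class (636 counted steps), the shift has a median of -7.5 kcal/mol, eight of ten from -9.2 kcal/mol to -6.0 kcal/mol; this step, one of those counted, lies over that span. For a further step of this class, take 7.5 kcal/mol off its reaction energy at B3LYP/def2-SVP to estimate the one at B3LYP-D3(BJ)/def2-SVP, give or take 1.7 kcal/mol (how far that span reaches from its median); such a margin covers the move from one level to the other and says nothing of the error left at the second. On this step: -19.0 kcal/mol less 7.5 kcal/mol gives -26.5 kcal/mol; the calculation at B3LYP-D3(BJ)/def2-SVP has -24.5 kcal/mol; the difference, 2.0 kcal/mol, is outside the margin.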